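I start from the drawing: `[N-:3]=[N+:6]=[O:7].C/[CH:5]=[CH:4]/CC#N>>C[C@H:5]1[N:3]=[N:6][O:7][C@@H:4]1CC#N`. C5 carries a methyl group. C4 carries a methylene group, and that methylene holds the cyano group. So each alkene carbon bears one substituent, and the alkene is trans as drawn. On the other partner, N3 is the terminal nitrogen with the formal negative charge. N6 is the central nitrogen with the formal positive charge. O7 is the other end, double-bonded to N6. O7-C4 forms. N3-C5 forms. That makes two new bonds, so a ring closes, and I count five atoms in it: C4, C5, N3, N6, O7. O7-N6 drops to a single bond. C4-C5 drops to a single bond as well.

As drawn, from left to right, this step is a 1,3-dipolar cycloaddition of nitrous oxide to an alkene.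

What should this cost? The forecaster reasoned that nitrous oxide was a sluggish dipole. The forecaster thought that this linear molecule had a large frontier gap and would pay heavily to bend. The forecaster judged that neither substituent was conjugated to the double bond. The forecaster inferred that electronic activation would be small. The two substituents should also add a small penalty at both termini. So the climb should rest on the bending of the dipole and its weak orbital overlap with the alkene.

Now the energy of the whole step. The forecaster reasoned that two sigma bonds replacing two pi bonds would pay. The forecaster argued that the dipole would give up much of its stabilization. The forecaster thought that the weak nitrogen-oxygen single bond in the ring would cost energy too. Alkyl groups on the alkene should trim the gain further. The forecaster concluded that the step would still run downhill.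

I need a number now. What follows is electronic energy at ωB97M-V/def2-TZVP on geometries from B3LYP-D3(BJ)/def2-SVP in the gas phase, with each barrier counted from the separated molecules, wherever nothing else is named. For the climb to the saddle point, the calculation gives a 30.2 kcal/mol barrier at ωB97M-V/def2-TZVP//B3LYP-D3(BJ)/def2-SVP in the gas phase, in electronic energy, above the separated molecules. On the climb itself, the blind forecast of 29.0 kcal/mol for the barrier in electronic energy above the separated molecules at ωB97M-V/def2-TZVP//B3LYP-D3(BJ)/def2-SVP in the gas phase came out 1.2 kcal/mol too low, which counts as a hit.

I keep the geometries and go through the levels, and the barrier in electronic energy above the separated molecules in the gas phase, always with the saddle point and the minima on both sides as optimised at B3LYP-D3(BJ)/def2-SVP, comes to 24.8 kcal/mol at B3LYP-D3(BJ)/def2-SVP, 22.2 kcal/mol at B3LYP-D3(BJ)/6-31G(d), 29.3 kcal/mol at M06-2X/6-311+G(d,p), 33.2 kcal/mol at M06-2X/def2-TZVP and 30.2 kcal/mol at ωB97M-V/def2-TZVP. I take the shifts one at a time. In electronic energy in the gas phase, the change from B3LYP-D3(BJ)/def2-SVP to B3LYP-D3(BJ)/6-31G(d)//B3LYP-D3(BJ)/def2-SVP lowers the barrier, counted from the separated molecules, by 2.6 kcal/mol. Next, in electronic energy in the gas phase, the change from B3LYP-D3(BJ)/def2-SVP to M06-2X/6-311+G(d,p)//B3LYP-D3(BJ)/def2-SVP raises the barrier, counted from the separated molecules, by 4.5 kcal/mol. Then, in electronic energy in the gas phase, the change from B3LYP-D3(BJ)/def2-SVP to M06-2X/def2-TZVP//B3LYP-D3(BJ)/def2-SVP raises the barrier, counted from the separated molecules, by 8.4 kcal/mol.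

Now I go to where the step leads. Computed, the step has a -13.2 kcal/mol reaction energy at ωB97M-V/def2-TZVP//B3LYP-D3(BJ)/def2-SVP in the gas phase, in electronic energy, between the separate, relaxed molecules of the two sides. The blind forecast of -14.0 kcal/mol for the reaction energy in electronic energy between the separate, relaxed molecules of the two sides at ωB97M-V/def2-TZVP//B3LYP-D3(BJ)/def2-SVP in the gas phase came out 0.8 kcal/mol too low, which counts as a hit. The path carries a -11.3 kcal/mol reaction energy at ωB97M-V/def2-TZVP//B3LYP-D3(BJ)/def2-SVP in the gas phase, in electronic energy, between the minima at the two ends of the path. The same path also has a -5.2 kcal/mol reaction energy at B3LYP-D3(BJ)/def2-SVP in the gas phase, in electronic energy, between the minima at the two ends of the path.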